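Which groups sit on the reacting atoms of `C[Se@:7](=[O:2])[C@:8]1(CC#N)CCCCC[CH2:1]1>>C[Se:7][OH:2].N#CC[C:8]1=[CH:1]CCCCC1`? C8 carries Se7, a cyanomethyl group joined through its methylene carbon, and two ring bonds. Its ring neighbour C1 carries H1 and one further hydrogen. Se7 bears a methyl group and O2, drawn with a double bond.

As drawn, from left to right, this step is a selenoxide syn elimination.

What are the molecules on each side? The reactant `C[Se@](=O)C1(CC#N)CCCCCC1` has a ring of seven carbon atoms. The products are `N#CCC1=CCCCCC1`, a ring alkene with the cyanomethyl group on one alkene carbon, and `C[Se]O`, in which selenium bears a methyl group and a hydroxyl group.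

Which bonds change? H1 passes from C1 to O2: the H1-C1 bond breaks and the H1-O2 bond forms. The C8-Se7 bond breaks. C1-C8 rises to a double bond, and Se7-O2 drops to a single bond.

What shape do the reacting atoms take at the saddle point? There, C1, C8, Se7, O2 and H1 form a ring of five atoms.

Every barrier here is an electronic energy at B3LYP-D3(BJ)/def2-SVP; the structures are the gas-phase ones throughout, and a solvent model is laid on them in single-point calculations; the zero of every barrier is the reactant at its lowest located minimum.

This step's barrier stands at 13.4 kcal/mol in the gas phase and at 14.4 kcal/mol in a conductor-like polarizable continuum model of toluene; that makes a shift of +1.0 kcal/mol.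

Taking the 134 counted steps of the class together, the shifts centre on a median of +1.1 kcal/mol, with eight of ten inside +0.4 kcal/mol to +1.5 kcal/mol; this step is one of the counted; it lies within that span.

If a further step of this class is in question, the barrier in the conductor-like model of toluene is estimated as the one in the gas phase plus 1.1 kcal/mol; that estimate has a margin of 0.7 kcal/mol, the farthest that the span runs from its median; what the margin covers is the shift's spread among the counted steps, not a model's error; at 0.7 kcal/mol the margin is over half of the median's 1.1 kcal/mol: the rule says which way the barrier shifts rather than how far.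

With this step's own numbers the rule reads 13.4 kcal/mol plus 1.1 kcal/mol, or 14.5 kcal/mol, and the calculation in the conductor-like model of toluene has 14.4 kcal/mol, so that 0.1 kcal/mol lies between the two, inside the margin; without the 1.1 kcal/mol of the rule the gap is 1.0 kcal/mol. B3LYP-D3(BJ)/def2-SVP puts this step's gas-phase barrier too low: on the same geometries ωB97M-V/def2-TZVP gives 21.1 kcal/mol.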